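`N#C[c:10]1[cH:12][cH:2][c:8]([O:5][CH2:9][CH:11]=[CH2:3])[cH:4][cH:13]1`

Student: How high is the barrier of this allyl shift, and what does each level of theory give for it?

Tutor: Begin with the bonds. C2-C3 forms, and O5-C9 breaks. The starting material is `N#C[c:10]1[cH:12][cH:2][c:8]([O:5][CH2:9][CH:11]=[CH2:3])[cH:4][cH:13]1`. In it O5 links the ring carbon C8 to the allyl chain C9, C11, C3, and C2 is the ring carbon next to C8. The chain's end C3 is the atom that bonds to C2. The product is `N#C[C:10]1=[CH:12][C@@H:2]([CH2:3][CH:11]=[CH2:9])[C:8](=[O:5])[CH:4]=[CH:13]1`. Read the drawn structures side by side. C8-O5 rises to a double bond. C9-C11 rises to a double bond, while C11-C3 drops to a single bond. C2 now carries four single bonds, with the allyl group attached through C3, and the cyano group stays on C10.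

At the saddle point six of the labelled atoms, C2, C3, C11, C9, O5 and C8, form a ring, and its shape is a chair. Some changing bonds, such as C12-C10 and C13-C4, lie outside that ring.

Now the energies. The saddle point and the minima on both sides were optimised at B3LYP-D3(BJ)/def2-SVP; every other level is a single point on those geometries. A convention comes before any value: barriers are counted from the reactant at its lowest located minimum; unless something else is named they are given in electronic energy, in the gas phase, at B3LYP-D3(BJ)/def2-SVP.

How high is the climb at the geometry's own level? The calculation finds a barrier of 34.9 kcal/mol in electronic energy above the reactant at its lowest located minimum at B3LYP-D3(BJ)/def2-SVP in the gas phase. What does the same level give when its dispersion term is left out? The answer is a barrier of 38.6 kcal/mol in electronic energy above the reactant at its lowest located minimum at B3LYP/def2-SVP//B3LYP-D3(BJ)/def2-SVP in the gas phase. Next in line stands a barrier of 44.0 kcal/mol in electronic energy above the reactant at its lowest located minimum at M06-2X/def2-SVP//B3LYP-D3(BJ)/def2-SVP in the gas phase. Then comes a barrier of 36.5 kcal/mol in electronic energy above the reactant at its lowest located minimum at PBE0-D3(BJ)/def2-TZVP//B3LYP-D3(BJ)/def2-SVP in the gas phase. The two remaining levels yield a barrier of 43.3 kcal/mol in electronic energy above the reactant at its lowest located minimum at ωB97M-V/def2-SVP//B3LYP-D3(BJ)/def2-SVP in the gas phase and a barrier of 42.8 kcal/mol in electronic energy above the reactant at its lowest located minimum at ωB97X-D/def2-SVP//B3LYP-D3(BJ)/def2-SVP in the gas phase.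

What separates the two sides of the step? At the geometry's own level the product side has a reaction energy of 13.0 kcal/mol in electronic energy between the separate, relaxed molecules of the two sides at B3LYP-D3(BJ)/def2-SVP in the gas phase. With the next level we have a reaction energy of 15.1 kcal/mol in electronic energy between the separate, relaxed molecules of the two sides at M06-2X/def2-SVP//B3LYP-D3(BJ)/def2-SVP in the gas phase, and after it a reaction energy of 12.3 kcal/mol in electronic energy between the separate, relaxed molecules of the two sides at PBE0-D3(BJ)/def2-TZVP//B3LYP-D3(BJ)/def2-SVP in the gas phase.

Now the shifts against the geometry's own level, in the same order. As for dispersion, at B3LYP-D3(BJ)/def2-SVP, in electronic energy, the D3(BJ) dispersion term lowers the barrier, counted from the reactant at its lowest located minimum, by 3.6 kcal/mol. In electronic energy in the gas phase, the change from B3LYP-D3(BJ)/def2-SVP to M06-2X/def2-SVP//B3LYP-D3(BJ)/def2-SVP raises the barrier, counted from the reactant at its lowest located minimum, by 9.1 kcal/mol. In electronic energy in the gas phase, the change from B3LYP-D3(BJ)/def2-SVP to PBE0-D3(BJ)/def2-TZVP//B3LYP-D3(BJ)/def2-SVP raises the barrier, counted from the reactant at its lowest located minimum, by 1.6 kcal/mol. In electronic energy in the gas phase, the change from B3LYP-D3(BJ)/def2-SVP to ωB97M-V/def2-SVP//B3LYP-D3(BJ)/def2-SVP raises the barrier, counted from the reactant at its lowest located minimum, by 8.3 kcal/mol. In electronic energy in the gas phase, the change from B3LYP-D3(BJ)/def2-SVP to ωB97X-D/def2-SVP//B3LYP-D3(BJ)/def2-SVP raises the barrier, counted from the reactant at its lowest located minimum, by 7.8 kcal/mol.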